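In the structures of `C[C:4]1=[C:9](c2ccccn2)[C@H:8]2CC[C@@H:2]1[C:7]2=[O:6]>>C[C:4]1=[CH:2]CC[CH:8]=[C:9]1c1ccccn1.[C-:7]#[O+:6]`, the carbonyl carbon C7 is bonded to C2 and C8. These two carbons each carry one hydrogen and are linked by a chain of two methylene groups and also through the double bond C9-C4. C2 stands next to C4, which carries a methyl group, and C8 stands next to C9, which carries a pyridyl group. The two ends of the carbonyl bridge therefore differ in their neighbours. As drawn, from left to right, this step is a cheletropic loss of carbon monoxide from a cyclic ketone to a diene. Two bonds have to break, C8-C7 and C2-C7, and C7 leaves with O6 as carbon monoxide. In the ring that remains, C9-C4 drops to a single bond, while C8-C9 and C4-C2 each rise to a double bond; in the departing fragment, C7-O6 rises to a triple bond.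

How far do the two breaking bonds stretch, and do they look the same at the transition state, given their different neighbours? The optimised reactant has C8-C7 at 1.54 Å at the reactant end of the path and C2-C7 at 1.54 Å. At the saddle point, C8-C7 at the transition state, 2.01 Å, is shorter than C2-C7, 2.19 Å. For the progress of each bond, by bond order is meant the Wiberg bond order in the IAO basis, by charge the IAO charge, at B3LYP-D3(BJ)/def2-SVP. The bond order of C8-C7 at the transition state, 0.44, is larger than that of C2-C7, 0.34. C8-C7 has made 52% of its change in bond order at the transition state, and C2-C7 has made 63% of its change in bond order. What has happened meanwhile in the ring? The saddle point has C8-C9 with a bond order of 1.32, C4-C2 with a bond order of 1.41 and C9-C4 with a bond order of 1.31. The departing fragment has C7-O6 with a bond order of 2.21. What happens to the charge on the departing carbon? The computed values are 0.40 e on C7 at the reactant end of the path and 0.18 e on C7 at the transition state.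

Where between reactant and product does this point lie, and does the path have one stage or several? The transition state is central; the two breaking bonds have made 58% of their change in bond order on average at the transition state. Along the path the bonds change in one stage, with a synchronicity of 0.90 at the transition state.

How high is the pass, and where does the step end? Unless the sentence names something else, read every energy as electronic energy at ωB97M-V/def2-TZVP on geometries from B3LYP-D3(BJ)/def2-SVP in the gas phase and every barrier as measured from the reactant at its lowest located minimum. The calculation arrives at a 39.7 kcal/mol barrier above the reactant at its lowest located minimum, in electronic energy at ωB97M-V/def2-TZVP//B3LYP-D3(BJ)/def2-SVP in the gas phase. For the end of the step, the computed value is a reaction energy that comes to 10.3 kcal/mol between the separate, relaxed molecules of the two sides, in electronic energy at ωB97M-V/def2-TZVP//B3LYP-D3(BJ)/def2-SVP in the gas phase.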